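`C[Si](C)(C)[C:5](=[CH2:3])[CH2:2][Se@@:6](C)=[O:8]>>C[Si](C)(C)[C:5]([CH2:3][O:8][Se:6]C)=[CH2:2]`

`CC(C)(C)O[C:5](=[CH2:3])[CH2:2][Se@@:6](C)=[O:8]>>CC(C)(C)O[C:5]([CH2:3][O:8][Se:6]C)=[CH2:2]`

As drawn, from left to right, either reaction is a [2,3]-sigmatropic rearrangement of an allylic sulfoxide or selenoxide (the Mislow-Evans type).

The single change between the two structures is the group on C5: a trimethylsilyl group, bonded through silicon, in the trimethylsilyl member, and a tert-butoxy group, bonded through oxygen, in the tert-butoxy member. Each reactant is an allylic selenoxide: Se6 carries a methyl group and O8 and is bonded to the methylene carbon C2; C2 is bonded to C5, and C5 is doubly bonded to the terminal methylene carbon C3. In both members the bond C3-O8 forms and the bond C2-Se6 breaks. C5-C2 rises to a double bond, C3-C5 drops to a single bond, and Se6-O8 drops to a single bond. The reacting atoms C3, C5, C2, Se6 and O8 form a ring of five atoms at the transition state. C5 is the central atom of the allyl unit: it keeps its three neighbours, the varied group among them, and C2 and C3, the two atoms that change partners, stand directly next to it. In each product C3 is bonded to O8 and O8 to Se6, which keeps its methyl group.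

Both kinds of energy rest on the geometries computed at B3LYP-D3(BJ)/def2-SVP, and the harmonic frequencies are computed there too; the zero of both barriers is the reactant at its lowest located minimum; the numbers compared are barriers at B3LYP-D3(BJ)/def2-SVP in the gas phase; gaps of 1.0 kcal/mol or less are left uncalled; the free energies are for 298.15 K, each molecule taken as an ideal gas at 1 atm.

In electronic energy the barrier is 13.0 kcal/mol for the trimethylsilyl member and 13.4 kcal/mol for the tert-butoxy member; with 0.4 kcal/mol between the two, the barriers are too close to call.

In free energy one finds a barrier of 11.8 kcal/mol for the trimethylsilyl member and of 13.7 kcal/mol for the tert-butoxy member: the trimethylsilyl member has the lower barrier, by 1.9 kcal/mol.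

From electronic energy to free energy the trimethylsilyl member's barrier moves by -1.2 kcal/mol and the tert-butoxy member's by +0.3 kcal/mol; the tert-butoxy member's barrier less the trimethylsilyl member's makes a gap of +0.4 kcal/mol before the change and of +1.9 kcal/mol after, a move of 1.5 kcal/mol.

Among 155 counted pairs that 130 reactions of the class form, a single barrier moves by a median of 0.3 kcal/mol, the gap of a pair by a median of 0.4 kcal/mol, signs left aside; eight of ten gaps stay within 1.0 kcal/mol; 99 of the pairs have a gap that is called in electronic energy: in free energy the order is kept in 86 of these, turned round in none and too close to call in 13; this pair is one of those counted.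

Turning to a further pair of the class, what the gap is in electronic energy serves as the estimate in free energy, and eight of ten stay within 1.0 kcal/mol of that; a barrier's own median move, 0.3 kcal/mol, does not exceed a gap's 0.4 kcal/mol; these numbers are on the change of the kind of energy alone, not on how true the harmonic treatment is.

Here the gap moves by 1.5 kcal/mol, which is beyond the allowance of 1.0 kcal/mol; the order of the two is too close to call in electronic energy and called in free energy, with the trimethylsilyl member the lower.

How often such an estimate holds was counted on some computed cases of the class; for further cases it may hold less often.

With the geometries unchanged, a better level, ωB97M-V/def2-TZVP, gives electronic barriers of 19.0 kcal/mol for the trimethylsilyl member and 23.6 kcal/mol for the tert-butoxy member. By those values the trimethylsilyl member has the lower barrier.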